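What sits on the reacting atoms, before anything is claimed about energies? Take the methoxy member as drawn: `COC(=O)C[N+:3](=[CH2:5])[O-:2].CO[C:1](C)=[CH2:8]>>COC(=O)C[N:3]1[CH2:5][C@@:1](C)(OC)[CH2:8][O:2]1`. One partner is the nitrone `[CH2:5]=[N+:3]([O-:2])CC(=O)OC`, common to all four members. Its N3 carries a methylene group linked to the ester group, its C5 is a bare methylene end, and its O2 carries the formal negative charge. The other partner in this member is the alkene `[CH2:8]=[C:1](C)OC`. C8 is its unsubstituted methylene end, while C1 bears a methyl group and the methoxy group.

What must happen can be read from the drawing. C5-C1 forms and O2-C8 forms, which closes a ring of five atoms. C5-N3 drops to a single bond and C1-C8 drops to a single bond. The product is `COC(=O)CN1C[C@@](C)(OC)CO1`.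

What differs between the members? Only the group on C1. The other alkenes are `[CH2:8]=[C:1](C)CC` with an ethyl group, `[CH2:8]=[C:1](C)CO` with a hydroxymethyl group and `[CH2:8]=[C:1](C)C(F)(F)F` with a trifluoromethyl group, each beside the same methyl group on C1. In the methoxy member an oxygen is bonded directly to C1, and in the other three a carbon is. The hydroxymethyl member has its oxygen on the carbon bonded to C1, and the trifluoromethyl member has three fluorines on that carbon.

What could be guessed from this alone? The forecaster mistook C5 for the nucleophilic end of the dipole, which in a nitrone is the oxygen, and so reasoned that a group pulling electron density out of the alkene would speed bond formation at C1. The forecaster judged that the trifluoromethyl group would do this most strongly and would give the lowest barrier. The forecaster expected that the hydroxymethyl member would come next, mildly withdrawing through its oxygen and able to stabilise the transition state through its hydroxyl. The ethyl group should be a plain donor with no such contact, a neutral reference above the hydroxymethyl case. The forecaster reasoned that the lone pair of the methoxy group would push density onto C8 and make C1 electrophilic. Forming the carbon-carbon bond at C1 against that polarization should put the methoxy member above all the others.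

What has to be known now is the height of each barrier. Unless something else is named, an energy here is an electronic energy at ωB97M-V/def2-TZVP on geometries from B3LYP-D3(BJ)/def2-SVP in the gas phase and a barrier is counted from the separated molecules. The blind forecast that the barriers would rise in the order the trifluoromethyl member, the hydroxymethyl member, the ethyl member and the methoxy member holds: in rising order of the barrier in electronic energy above the separated molecules at ωB97M-V/def2-TZVP//B3LYP-D3(BJ)/def2-SVP in the gas phase: the trifluoromethyl member, 9.8 kcal/mol; the hydroxymethyl member, 14.1 kcal/mol; the ethyl member, 16.3 kcal/mol; the methoxy member, 22.0 kcal/mol. The four values span a range of 12.2 kcal/mol between the lowest and the highest value of the barrier in electronic energy above the separated molecules at ωB97M-V/def2-TZVP//B3LYP-D3(BJ)/def2-SVP in the gas phase in the series.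

A sceptic still has to ask what else changes from member to member. One candidate is the energy of the whole reaction. In rising order of the reaction energy in electronic energy between the separate, relaxed molecules of the two sides at ωB97M-V/def2-TZVP//B3LYP-D3(BJ)/def2-SVP in the gas phase: the hydroxymethyl member, -38.6 kcal/mol; the trifluoromethyl member, -36.8 kcal/mol; the ethyl member, -35.5 kcal/mol; the methoxy member, -29.9 kcal/mol. Does the reaction energy go along with the barrier here? Among the four members, in five of the six pairs that differ in both, the lower barrier in electronic energy above the separated molecules at ωB97M-V/def2-TZVP//B3LYP-D3(BJ)/def2-SVP in the gas phase goes with the lower reaction energy between the separate, relaxed molecules of the two sides, in the other one with the higher.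

The next quantity is a distance at the transition state, between the two atoms of the forming carbon-carbon bond. In rising order of the length of C5-C1 at the transition state: the methoxy member, 2.10 Å; the hydroxymethyl member, 2.15 Å, and the ethyl member, 2.16 Å, about the same; the trifluoromethyl member, 2.22 Å. And the C5-C1 distance at the transition state? Among the four members, in every pair that differs in both, the lower barrier in electronic energy above the separated molecules at ωB97M-V/def2-TZVP//B3LYP-D3(BJ)/def2-SVP in the gas phase goes with the longer C5-C1 distance at the transition state; in one further pair the barrier differs though that distance does not.

Next come the forming bonds themselves. By bond order is meant the Wiberg bond order in the IAO basis, at B3LYP-D3(BJ)/def2-SVP. How far has each pair of bonds come? On average the two forming bonds stand at 41% of their change in bond order at the transition state of the methoxy member, and on average the two forming bonds stand at 40% of their change in bond order at the transition state of the hydroxymethyl member. On average the two forming bonds stand at 39% of their change in bond order at the transition state of the ethyl member, and on average the two forming bonds stand at 38% of their change in bond order at the transition state of the trifluoromethyl member.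

Where does that place each saddle point on the path? The transition state of the methoxy member is central, and the transition state of the hydroxymethyl member is central. The transition state of the ethyl member is early, and the transition state of the trifluoromethyl member is early.

How evenly do the two forming bonds change? The calculation assigns a synchronicity of 0.92 at the transition state of the methoxy member and a synchronicity of 0.94 at the transition state of the ethyl member. The remaining two carry a synchronicity of 0.95 at the transition state of the hydroxymethyl member and a synchronicity of 0.96 at the transition state of the trifluoromethyl member.

The trifluoromethyl member is the one to ask about bond by bond. C5-C1 has made 36% of its change in bond order at the transition state of the trifluoromethyl member, and O2-C8 has made 39% of its change in bond order. O2-C8 and C5-C1 are about equally far along at the transition state of the trifluoromethyl member.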